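`COC(OC)/[CH:8]=[CH:7]/[CH2:3][N:6]=[N+:9]=[N-:2]`

Between N2-C8 and N6-C3, which bond has to be made and which has to be broken in `COC(OC)/[CH:8]=[CH:7]/[CH2:3][N:6]=[N+:9]=[N-:2]>>COC(OC)[C@H:8]([CH:7]=[CH2:3])[N:2]=[N+:9]=[N-:6]`?

As drawn, from left to right, this step is a [3,3]-sigmatropic shift of an allylic azide (Winstein rearrangement).

N2-C8 forms and N6-C3 breaks. In the reactant, N2 is the end nitrogen of the azide, the atom drawn with the negative charge, and N6 is the nitrogen joined to C3. C8 is the alkene carbon at the end of the allyl unit away from the azide. The azide group therefore leaves C3 through one of its end nitrogens and arrives at C8 through the other.

What is the reactant? It has an allyl unit of three carbons, C3, C7 and C8, with the azide group on C3 and a double bond between C7 and C8. C3 is a methylene carbon. C7 carries one hydrogen. C8 carries one hydrogen and a carbon that bears two methoxy groups and a hydrogen.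

What is the product? It holds the same atoms, connected differently. C8 now carries the azide group through N2, its hydrogen, the carbon with the two methoxy groups, and C7. These are four different groups, and C8 is drawn as a stereocentre with a defined configuration. C7 and C3 make up a vinyl group, with C3 as its terminal methylene carbon.

What happens between the two ends of the allyl unit? C3-C7 rises to a double bond and C7-C8 drops to a single bond. C7 stays joined to both C3 and C8 and keeps its one hydrogen.

What happens in the azide group? It is drawn on both sides as three nitrogens in a row, with N9 in the middle carrying the positive charge. N6-N9 and N9-N2 are drawn double in the reactant and double in the product. The two end nitrogens exchange their places in the drawing: N6 is joined to carbon in the reactant and stands at the free end in the product, and N2 does the reverse. The negative charge is drawn on N2 in the reactant and on N6 in the product.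

Where do the other groups stand? The carbon with the two methoxy groups is joined to C8 on both sides and keeps its two oxygens and its hydrogen. C3 bears two hydrogens on both sides. Apart from hydrogen, the one group on the allyl unit besides the azide stands at C8.

Counted from the minimum at the reactant end of the path, the energies are electronic, at B3LYP-D3(BJ)/def2-SVP in the gas phase; how far a bond has come is measured by the share made of its change in Wiberg bond order from end to end of the path. This step's barrier is 24.4 kcal/mol and its reaction energy +1.5 kcal/mol. The saddle point in numbers: N2-C8 2.09 Å (bond order 0.36) and N6-C3 2.11 Å (bond order 0.36).

There the two forming and breaking bonds have come 51% of their way on the mean; in its class, 47 steps computed alike, the median is 53% and eight of ten lie between 50% and 54%: this step lies at the lower edge of that span, within a point of its end. Halved at the median of their reaction energies, +3.7 kcal/mol, these steps show a median of 50% at the saddle points of the less uphill half and of 54% in the other half: in this class the bonds have come less far at the saddle points of the less uphill steps; this step is of the less uphill half. Three classes, computed alike and ordered by their median reaction energies, each with that median and, behind it, the median of how far the bonds have come at its saddle points: 342 steps of the kind an intramolecular Diels-Alder reaction: -36.4 kcal/mol, 35%; 38 steps of the kind a concerted [3,3] rearrangement of an O-allylic thiono compound to the S-allylic thiolo compound: -10.3 kcal/mol, 43%; this step's own class, 47 steps: +3.7 kcal/mol, 53%. In 0 of every 100 steps of this step's class the bond that stands in N2-C8's place is further along at the saddle point than the one in N6-C3's, in 94 the other way round; in 6 the two are level or no call can be made; for this step no call can be made. A next step of this step's class has 3 points to allow for around the class's median: eight of ten or more of its steps keep within that; less far the less uphill that next step is.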